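`O=[C:5]1[CH2:7][CH:4]=[C:8](Cl)[C@H:2](c2ccccc2)[O:1]1>>O=[C:5]=[O:1].Cl/[C:8]([CH:4]=[CH2:7])=[CH:2]/c1ccccc1`

`N#CC[C:8]1=[CH:4][CH2:7][C:5](=O)[O:1][C@@H:2]1c1ccccc1>>N#CC/[C:8]([CH:4]=[CH2:7])=[CH:2]/c1ccccc1.O=[C:5]=[O:1]`

The two reactions shown share their class: either one, taken from left to right as drawn, is a retro-hetero-Diels-Alder loss of carbon dioxide from a 3,6-dihydro-2-pyranone to a diene.

The chloro member and the cyanomethyl member differ at one position: C8 bears a chlorine atom in the chloro member and a cyanomethyl group in the cyanomethyl member. In the cyanomethyl member, the methylene carbon of that group is bonded to C8, and the cyano group stands on this methylene carbon. Each left-hand side is a single molecule with a six-membered ring. Around this ring, the carbonyl carbon C5 is joined to the methylene carbon C7, C7 to C4, C4 by a double bond to C8, C8 to C2, which bears the phenyl group, and C2 to O1, which closes the ring at C5. Each right-hand side holds two molecules: carbon dioxide, built from C5, O1 and the carbonyl oxygen, and an open-chain diene with the carbon chain C7, C4, C8, C2. Two ring bonds are gone: C7-C5 breaks and C2-O1 breaks. No pair of atoms is newly joined. O1-C5 rises to a double bond, as do C7-C4 and C8-C2, and C4-C8 drops to a single bond. The changed group stands on C8 on both sides. C8 is an atom whose bonds change, being an end of both C4-C8 and C8-C2, and it is next to C2, an end of the broken C2-O1 bond. On the right-hand side, C8 is an inner carbon of the diene chain.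

Both reaction energies are defined alike: the difference between the separate, relaxed molecules of the two sides, with the left-hand side subtracted; the reaction energies compared are electronic ones, for the gas phase; which member has the lower, that is the more negative, reaction energy is said only for differences above 1.0 kcal/mol; at neither level is a structure relaxed again: reactants and products stand as optimised at B3LYP-D3(BJ)/def2-SVP.

At B3LYP-D3(BJ)/def2-SVP the reaction energy of the chloro member is -0.1 kcal/mol and that of the cyanomethyl member 1.5 kcal/mol, so that the chloro member lies 1.6 kcal/mol lower.

The reaction energies at B3LYP-D3(BJ)/def2-TZVP are -7.2 kcal/mol (the chloro member) and -5.2 kcal/mol (the cyanomethyl member); the two differ by 2.0 kcal/mol, with the chloro member the lower.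

The difference, the cyanomethyl member's reaction energy less the chloro member's, is itself a reaction energy: that of a formal exchange, the cyanomethyl member's reaction run forwards and the chloro member's run backwards.

Between B3LYP-D3(BJ)/def2-SVP and B3LYP-D3(BJ)/def2-TZVP the shifts in reaction energy are -7.1 kcal/mol for the chloro member, -6.7 kcal/mol for the cyanomethyl member; the difference between the two changes by 0.4 kcal/mol, from +1.6 kcal/mol to +2.0 kcal/mol.

From 306 reactions of this class 387 pairs were formed and counted: signs aside, the median is 6.6 kcal/mol for a reaction energy's shift and 0.3 kcal/mol for a difference's change, and 0.8 kcal/mol bounds the change in eight pairs out of ten; a lower member can be named at B3LYP-D3(BJ)/def2-SVP in 285 pairs: at B3LYP-D3(BJ)/def2-TZVP the same member is lower in 259, the other in none, and the call is too close in 26; this pair was itself counted.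

If a further pair from the class is to be judged, no correction is applied: the difference at B3LYP-D3(BJ)/def2-SVP is taken over at B3LYP-D3(BJ)/def2-TZVP, and eight times out of ten that misses by 0.8 kcal/mol or less; in 259 of the 285 ranked pairs the lower member stays the same; for a single reaction energy the median shift is 6.6 kcal/mol, two times the difference's 0.3 kcal/mol or more; whether either level is right in itself, these counts do not say.

In this pair the difference changes by 0.4 kcal/mol, within the rule's 0.8 kcal/mol; at B3LYP-D3(BJ)/def2-SVP as at B3LYP-D3(BJ)/def2-TZVP, the lower reaction energy belongs to the chloro member.

How often such an estimate holds was counted on some computed cases of the class; for further cases it may hold less often.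

On the same geometries the more reliable ωB97M-V/def2-TZVP gives reaction energies of +0.8 kcal/mol for the chloro member and +2.2 kcal/mol for the cyanomethyl member. Whether the step for the cyanomethyl member is uphill or downhill therefore depends on the level.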